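The methyl member: `C=CC[N+:9](=[CH2:8])[O-:2].C[C:7]#[CH:6]>>C=CC[N:9]1[CH2:8][CH:6]=[C:7](C)[O:2]1`

The isopropyl member: `C=CC[N+:9](=[CH2:8])[O-:2].CC(C)[C:7]#[CH:6]>>C=CC[N:9]1[CH2:8][CH:6]=[C:7](C(C)C)[O:2]1`

One class holds both reactions shown: taken from left to right as drawn, either one is a 1,3-dipolar cycloaddition of a nitrone to an alkyne.

Same in both: the left-hand side holds one nitrone, with the allyl group on N9, N9 doubly bonded to C8 and singly bonded to O2, a formal plus on N9 and a formal minus on O2. Its partner on that side is a terminal alkyne, triple bond C6-C7, hydrogen on C6. The right-hand side of each member is one neutral molecule holding a ring of five atoms, in the order N9, C8, C6, C7, O2. Two bonds form: C8-C6 and O2-C7. C8-N9 drops to a single bond. C6-C7 is triple on the left and double on the right, now inside the ring. The formal charges on N9 and O2 are gone. No pair of atoms bonded on the left is unbonded on the right.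

The one change between members is the group on C7. The methyl member has a methyl group there, the isopropyl member an isopropyl group, attached through its central carbon. On the left, that group sits on the alkyne carbon C7, directly on an atom whose bonds change. On the right, it sits on C7 as a ring carbon, bonded to O2 and doubly bonded to C6.

Neither the kind of energy nor the level changes: each number is an electronic reaction energy at B3LYP-D3(BJ)/def2-SVP; in the solvent model no structure is relaxed again: reactants and products stand as optimised in the gas phase; one definition serves both members: right-hand side less left-hand side, taken between the separate, relaxed molecules of the two sides; a difference of 1.0 kcal/mol or less is too close to call; above that, the lower reaction energy is the more negative or less positive one.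

For the reaction energy in the gas phase the calculation returns -51.6 kcal/mol for the methyl member and -53.1 kcal/mol for the isopropyl member; the difference comes to 1.5 kcal/mol, and the lower value belongs to the isopropyl member.

The reaction energies in a conductor-like polarizable continuum model of acetonitrile are -46.1 kcal/mol (the methyl member) and -47.9 kcal/mol (the isopropyl member), so that the isopropyl member lies 1.8 kcal/mol lower.

On paper, the isopropyl member's reaction forwards and the methyl member's backwards add up to an exchange, whose energy is the isopropyl member's reaction energy less the methyl member's.

On going from the gas phase to the conductor-like model of acetonitrile the reaction energy of the methyl member shifts by +5.5 kcal/mol, the one of the isopropyl member by +5.2 kcal/mol: the difference goes from -1.5 kcal/mol to -1.8 kcal/mol, a change of 0.3 kcal/mol.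

From 307 reactions of this class 301 pairs were formed and counted: the median sizes are 5.4 kcal/mol for the shift of a reaction energy and 0.4 kcal/mol for the change of a difference; in eight pairs out of ten the change stays at 1.0 kcal/mol or less; 193 pairs can be ranked in the gas phase, and in the conductor-like model of acetonitrile the ranking is unchanged in 174, reversed in none and lost, as too close, in 19; that count includes this pair.

Looking ahead to the next pair of this class, the difference in the gas phase is kept as the estimate in the conductor-like model of acetonitrile, with 1.0 kcal/mol either way covering eight cases out of ten; of the 193 ranked pairs the ranking survives in 174; the 0.4 kcal/mol of a difference compares with 5.4 kcal/mol for a reaction energy on its own: at least double; the accuracy of the continuum model is not what these counts test.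

Held against that rule, this pair's difference changes by 0.3 kcal/mol, within the rule's 1.0 kcal/mol; and the isopropyl member keeps the lower reaction energy from the gas phase to the conductor-like model of acetonitrile.

How often such an estimate holds was counted on some computed cases of the class; for further cases it may hold less often.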